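Student: In the rearrangement of `C=C(OC/C=C/OCC)N(C)C`, where along the path does the transition state lie, and do the two sigma bonds change at one pace?

Tutor: Let us read the drawing. The labelled reaction is `CCO/[CH:8]=[CH:7]/[CH2:5][O:9][C:2](N(C)C)=[CH2:1]>>CCO[C@@H:8]([CH2:1][C:2](N(C)C)=[O:9])[CH:7]=[CH2:5]`. C1 is a terminal methylene carbon, doubly bonded to C2. C2 carries a dimethylamino group and the oxygen O9. O9 is joined to the methylene carbon C5, C5 to C7, and C7 is doubly bonded to C8, which bears an ethoxy group. Six atoms stand in a row, and the two ends are C1 and C8. In the product, C1-C8 is a new bond and O9-C5 is lost. C2-O9 rises to a double bond, the carbonyl of an amide, and C5-C7 rises to a double bond, a terminal vinyl group. C1-C2 drops to a single bond. C7-C8 drops to a single bond. At the transition state the reacting atoms form a ring of six in a chair shape.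

Now to what a forecaster said who saw the structures alone. The forecaster reasoned that a shift of this kind around a cyclic array of six atoms should pass over a single transition state, with all bonds changing in one stage. It reasoned that the dimethylamino group would push electron density toward C1 and would stabilise positive charge growing at C2. The forecaster thought that the ethoxy group would likewise stabilise positive character at C8, so that the barrier should be lower than in an allyl vinyl ether without substituents. With a nucleophilic C1, the forecaster expected the forming carbon-carbon bond to run ahead of the cleavage of the carbon-oxygen bond. The forecaster argued that the strong amide carbonyl should give a large driving force, and it expected an early transition state for that reason.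

Two conventions before we walk along the path: energies are given in electronic energy at B3LYP-D3(BJ)/def2-SVP in the gas phase, unless something else is named, and a barrier is counted from the minimum at the reactant end of the path. Also, bond orders are Wiberg bond orders in the IAO basis.

Start with the top of the profile, where the calculation finds a barrier of 19.0 kcal/mol in electronic energy above the minimum at the reactant end of the path at B3LYP-D3(BJ)/def2-SVP in the gas phase. Single-point energies on the same geometries yield a barrier of 24.8 kcal/mol in electronic energy above the minimum at the reactant end of the path at ωB97M-V/def2-TZVP//B3LYP-D3(BJ)/def2-SVP in the gas phase. As to the height, the blind forecast of 22.0 kcal/mol for the barrier in electronic energy above the minimum at the reactant end of the path at B3LYP-D3(BJ)/def2-SVP in the gas phase came out 3.0 kcal/mol too high.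

Where on the path is this top? The transition state comes at 37% of the stretch of the path in which the bonds change. The blind forecast that the transition state would be early does not hold: judged by how far the bond changes have come, the transition state is central.

Next, look at the two sigma bonds just past the top and compare their lengths and bond orders: at 52% of the stretch of the path in which the bonds change the electronic energy at B3LYP-D3(BJ)/def2-SVP in the gas phase is 16.7 kcal/mol above the minimum at the reactant end of the path, with C1-C8 at 2.28 Å (bond order 0.44), O9-C5 at 2.11 Å (0.23). Each bond also has its own midpoint: O9-C5 is half changed at 33% of the stretch of the path in which the bonds change, and C1-C8 is half changed at 56% of that stretch. Concerning the sequence, the blind forecast that C1-C8 would change before O9-C5 along the path does not hold: along the path C1-C8 lags behind O9-C5.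

What remains to be seen is whether the path pauses anywhere between these two changes. On that question of shape, the forecast that the path would run in one stage holds: along the path the bonds change in one stage.

Finally, go to the product end and look at how C1 and C8 stand to each other and how O9 and C5 have parted: at 99% of the stretch of the path in which the bonds change the electronic energy at B3LYP-D3(BJ)/def2-SVP in the gas phase is 11.2 kcal/mol below the minimum at the reactant end of the path, with C1-C8 at 1.67 Å (bond order 0.89), O9-C5 at 2.47 Å (0.03).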